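In `CC/[C:5](C)=[S+:6]/[O-:9]`, C5 carries an ethyl group and a methyl group and is double-bonded to S6, and S6 is singly bonded to O9; S6 bears a formal positive charge and O9 a formal negative charge. The three atoms C5, S6 and O9 therefore make a chain with C5 and O9 at its ends. In `FC(F)(F)[C:2]#[CH:8]`, C2 carries the trifluoromethyl group and is triply bonded to C8, and C8 carries the one hydrogen of the molecule. The two ends of this triple bond differ: C2 bears the trifluoromethyl group, C8 a hydrogen. The reaction as drawn is `CC/[C:5](C)=[S+:6]/[O-:9].FC(F)(F)[C:2]#[CH:8]>>CC[C@:5]1(C)[S:6][O:9][CH:8]=[C:2]1C(F)(F)F`. Reading the product by its labels, each end of the chain has met a carbon of the triple bond: C5 is joined to C2, and O9 is joined to C8. Thus C5-C2 and O9-C8 are the two new bonds, and the three-atom chain and the two-carbon unit close a ring of five atoms, running C5, S6, O9, C8, C2 and back to C5. The orientation can be read from the drawing: the carbon bearing the trifluoromethyl group stands next to C5, which holds the ethyl and methyl groups, and C8 with its hydrogen stands next to O9. S6-O9 is drawn as a single bond on each side of the arrow, and the formal charges on S6 and O9 are gone from the product. C5 has four different substituents in the product, namely ethyl, methyl, S6 and C2, and it is drawn with one configuration. At the saddle point the reacting atoms form a ring of five atoms. No structure was relaxed in a solvent: each number there rests on single points at the gas-phase geometries and is set against the gas phase; energies are electronic, at B3LYP-D3(BJ)/def2-SVP, the barrier counted from the complex of the two partners; 0.5 kcal/mol or less counts as about the same. The calculation finds a barrier of 17.3 kcal/mol in the gas phase for this ring closure. The conductor-like model raises the barrier by 0.8 kcal/mol in acetonitrile and raises it by 0.5 kcal/mol in toluene: the second counts as about the same as in the gas phase. SMD raises the barrier by 0.4 kcal/mol in acetonitrile and raises it by 0.2 kcal/mol in toluene: both count as about the same as in the gas phase. The conductor-like model and SMD lie within 0.5 kcal/mol of each other in the barrier, for each solvent. Charges are IAO charges. The labelled atoms are C2, C5, C8, S6 and O9, the ring atoms of the product as drawn: C5-C2 and O9-C8 form, C5-S6 drops to a single bond, and C2-C8 drops to a double bond. Signs aside, the labelled atoms bear 0.38 e less charge at the transition state than at the reactant end of the path. In every 100 steps computed alike whose labelled atoms bear over 0.10 e less charge, signs aside, at the transition state, acetonitrile in the conductor-like model lowers the barrier in 31, raises it in 33 and leaves it about the same in 36: this step belongs to the 33 with the higher barrier; in SMD acetonitrile leaves this step's barrier about the same. A basis as small as def2-SVP describes oxidised sulfur poorly. On the same geometries the more reliable ωB97M-V/def2-TZVP gives this step a gas-phase barrier of 24.4 kcal/mol.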